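The forecaster reasoned on first sight of the structures that two neutral, closed-shell molecules would meet through orbital overlap and through no ionic intermediate. The step as drawn is `C=C[N:6]=[N+:7]=[N-:8].C[C:5]#[C:3]C(F)F>>C=C[n:6]1[n:7][n:8][c:3](C(F)F)[c:5]1C`. As drawn, from left to right, this step is a 1,3-dipolar cycloaddition of an azide to an alkyne. Partner A is `C=C[N:6]=[N+:7]=[N-:8]`, which bears N6, N7 and N8, and partner B is `C[C:5]#[C:3]C(F)F`, which bears C3 and C5.

The drawing places a vinyl group on N6 of partner A, with N7 between N6 and N8. The formal charges on N7 and N8 cancel. In partner B, the triple bond joins C3 to C5, with a methyl group on C5 and a difluoromethyl group on C3. The product has a five-membered ring, closed by two new bonds, N6-C5 and N8-C3. In that product the vinyl group stays on N6, the methyl group stays on C5 and the difluoromethyl group stays on C3.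

The forecaster reasoned that the difluoromethyl group would draw electrons from the alkyne and lower its empty orbital somewhat. That change should favour bonding of the terminal nitrogen N8 to C3, the carbon that carries this group. The vinyl group on N6 was thought to conjugate with the azide unit and to delay bonding at N6. The forecaster concluded that N8-C3 should be the shorter of the two forming bonds at the transition state, and that N6-C5 should lag. Both distances would stay long at that point, with a separate value guessed for each. The forecaster argued that an internal alkyne should be a sluggish reaction partner. One fluorinated group should do little to change that, and the forecaster judged that this sluggishness would set the height of the barrier. The forecaster inferred an early transition state, since it expected the closing of the ring to release a great deal of energy.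

For the energies that now come, the level is B3LYP-D3(BJ)/def2-TZVP//B3LYP-D3(BJ)/def2-SVP in the gas phase, the energies are given in electronic energy and a barrier is counted from the complex of the two partners, unless something else is named. The path has a single stage. The step as a whole comes with a reaction energy that comes to -62.5 kcal/mol between the minima at the two ends of the path, in electronic energy at B3LYP-D3(BJ)/def2-TZVP//B3LYP-D3(BJ)/def2-SVP in the gas phase. The climb to the transition state comes out as a 21.0 kcal/mol barrier above the complex of the two partners, in electronic energy at B3LYP-D3(BJ)/def2-TZVP//B3LYP-D3(BJ)/def2-SVP in the gas phase. The blind forecast of 24.0 kcal/mol for the barrier in electronic energy above the complex of the two partners at B3LYP-D3(BJ)/def2-TZVP//B3LYP-D3(BJ)/def2-SVP in the gas phase turned out 3.0 kcal/mol too high.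

How far apart do the reacting atoms stand at that saddle point? The optimised structure has N8-C3 measuring 2.14 Å at the transition state, on the way to N8-C3 measuring 1.36 Å at the product end of the path. The blind forecast of 2.18 Å for N8-C3 at the transition state turned out 0.04 Å too long, which counts as a hit. The other new bond appears as N6-C5 measuring 2.25 Å, on the way to N6-C5 measuring 1.37 Å at the product end of the path. The blind forecast of 2.32 Å for N6-C5 at the transition state turned out 0.07 Å too long, which counts as a hit.

For the quantities that come next, the charges are IAO charges and the bond orders are of Wiberg's kind, in the IAO basis, at B3LYP-D3(BJ)/def2-SVP. Which way does charge pass between the two molecules? The frontier orbitals come in here. Partner A brings the HOMO of partner A at -6.6 eV at B3LYP-D3(BJ)/def2-SVP and the LUMO of partner A at -1.1 eV at B3LYP-D3(BJ)/def2-SVP. Partner B brings the HOMO of partner B at -7.8 eV at B3LYP-D3(BJ)/def2-SVP and the LUMO of partner B at 0.2 eV at B3LYP-D3(BJ)/def2-SVP. The gap from the HOMO of partner A to the LUMO of partner B at B3LYP-D3(BJ)/def2-SVP, 6.9 eV, and the gap from the HOMO of partner B to the LUMO of partner A at B3LYP-D3(BJ)/def2-SVP, 6.7 eV, are about the same. At the saddle point itself, partner B has given up 0.03 e of charge at the transition state, and partner A has taken up 0.03 e of charge at the transition state.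

Lengths are one measure of the bonds, and their orders are another. The two new bonds appear as N8-C3 with a bond order of 0.30 at the transition state and N6-C5 with a bond order of 0.24. The azide unit contributes N6-N7 with a bond order of 1.43 and N7-N8 with a bond order of 2.12. The alkyne unit contributes C5-C3 with a bond order of 2.47.

How far have the new bonds come on the scale of their whole change? N8-C3 stands at 23% of its change in bond order, and N6-C5 stands at 19% of its change in bond order. At the transition state, N8-C3 and N6-C5 are about equally far along. The two forming bonds have made 21% of their change in bond order on average at the transition state. The blind forecast that the transition state would be early holds: the saddle point is early.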